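Two dienes meet the same aldehyde, `[O:2]=[CH:4]C(F)F`, whose carbonyl carbon C4 carries a difluoromethyl group. The phenylthio diene `[CH2:7]=[CH:3][C:1](=[CH2:8])Sc1ccccc1` and the bromo diene `[CH2:7]=[CH:3][C:1](=[CH2:8])Br` differ in the group on C1 and in nothing else. The reaction as drawn for the phenylthio member is `c1ccc(S[C:1]([CH:3]=[CH2:7])=[CH2:8])cc1.FC(F)[CH:4]=[O:2]>>FC(F)[C@@H:4]1[CH2:8][C:1](Sc2ccccc2)=[CH:3][CH2:7][O:2]1`; C8-C4 and C7-O2 form. The bromo member carries the same labels. The product `FC(F)[C@@H:4]1[CH2:8][C:1](Sc2ccccc2)=[CH:3][CH2:7][O:2]1` holds a six-membered ring. C1 takes part in neither new bond. It is joined to C8, the methylene end that bonds to C4, so the varied group stands next to an atom that gains a bond.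

The forecaster reasoned that the aldehyde would be a strongly electron-poor partner and that the diene would supply the electrons. It expected positive charge to build up in the diene fragment, concentrated at C1. The forecaster argued that the bromo group would do little to stabilise that charge. The forecaster thought that the sulfur lone pair would conjugate with the diene, place added density on C8 and stabilise the charge at C1. The forecaster concluded that the phenylthio member would have the clearly lower barrier, and it guessed a size for the gap.

Unless something else is named, an energy here is an electronic energy at ωB97M-V/def2-TZVP on geometries from B3LYP-D3(BJ)/def2-SVP in the gas phase and a barrier is counted from the separated molecules. The blind forecast that the phenylthio member would have the lower barrier holds: the barrier in electronic energy above the separated molecules at ωB97M-V/def2-TZVP//B3LYP-D3(BJ)/def2-SVP in the gas phase for the phenylthio member, 15.1 kcal/mol, is lower than that for the bromo member, 19.0 kcal/mol. On the size of the gap, the blind forecast of 2.5 kcal/mol for the gap by which the phenylthio member would lie below the other, both barriers taken in electronic energy above the separated molecules at ωB97M-V/def2-TZVP//B3LYP-D3(BJ)/def2-SVP in the gas phase, came out 1.4 kcal/mol too small, which counts as a hit. Set side by side, the barrier in electronic energy above the separated molecules at ωB97M-V/def2-TZVP//B3LYP-D3(BJ)/def2-SVP in the gas phase of the phenylthio member lies 3.9 kcal/mol below that of the bromo member.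

The bond orders are of Wiberg's kind, in the IAO basis, at B3LYP-D3(BJ)/def2-SVP. The question now goes to C8-C4, the new bond on the side of the varied group. C8-C4 at the transition state of the phenylthio member, 1.96 Å, is shorter than that bond at the transition state of the bromo member, 2.02 Å. Across the diene stands the other new bond: C7-O2 at the transition state of the phenylthio member, 2.21 Å, is longer than that bond at the transition state of the bromo member, 2.11 Å. Within each member, at the transition state of the bromo member, C8-C4 is further along than C7-O2, and at the transition state of the phenylthio member, C7-O2 is less advanced than C8-C4. As for how evenly the two bonds change, the synchronicity at the transition state of the phenylthio member, 0.67, is smaller than that at the transition state of the bromo member, 0.79. The mean share of their change in bond order that the two forming bonds have made at the transition state of the bromo member, 39%, and that at the transition state of the phenylthio member, 38%, are about the same, and along the path the transition state is early in both members. Where the step ends, the reaction energy in electronic energy between the separate, relaxed molecules of the two sides at ωB97M-V/def2-TZVP//B3LYP-D3(BJ)/def2-SVP in the gas phase for the bromo member, -34.7 kcal/mol, and that for the phenylthio member, -35.7 kcal/mol, are about the same.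

And the C8-C4 distance at the transition state: does it go with the barrier here?

In this pair the lower barrier in electronic energy above the separated molecules at ωB97M-V/def2-TZVP//B3LYP-D3(BJ)/def2-SVP in the gas phase goes with the shorter C8-C4 distance at the transition state.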